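One starting structure, two paths: `Fc1cccc(C[N+:1]([B-:9](F)(F)[CH2:2][CH:5]=[CH2:6])=[CH2:4])c1` goes to `Fc1cccc(C[N:1]([B:9](F)F)[CH2:4][CH2:6][CH:5]=[CH2:2])c1` either way, and what differs is the shape of the ring at the transition state. One path is the allyl shift over the chair, the other the allyl shift over the boat. The change as drawn carries the same labels on both: `Fc1cccc(C[N+:1]([B-:9](F)(F)[CH2:2][CH:5]=[CH2:6])=[CH2:4])c1>>Fc1cccc(C[N:1]([B:9](F)F)[CH2:4][CH2:6][CH:5]=[CH2:2])c1`.

Reading the reactant for myself: N1 carries the positive formal charge, a double bond to the methylene C4, and the fluorobenzyl group. B9 carries the negative formal charge, two fluorines and the allyl group. That group is attached through C2, with C5 in the middle and C6 as its terminal methylene. N1 and B9 are bonded to each other.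

Now walk around the chain from C6: C5, C2, B9, N1, C4. Joining C4 to C6 closes a ring of six atoms.

The bond changes come straight from the drawing. C6-C4 forms and C2-B9 breaks. C5-C2 rises to a double bond, C6-C5 drops to a single bond, and N1-C4 drops to a single bond. In the product, neither boron nor nitrogen carries a formal charge. B9 keeps its two fluorines and N1 as neighbours, C6 is now bonded to C4, and the terminal methylene is now C2.

Both paths carry these same changes. The names say how the six ring atoms lie at the saddle point: roughly as in the chair form of cyclohexane on one path, roughly as in the boat form on the other.

Open questions for my later self. How long are C6-C4 and C2-B9 at each saddle point? How synchronous is each transition state? How high is each barrier? Does anything at the transition state go along with the barrier?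

A convention for the bond changes comes in here: by bond order is meant the Wiberg bond order in the IAO basis, at B3LYP-D3(BJ)/def2-SVP.

Start with the chair. Its saddle point has C6-C4 at 2.10 Å and C2-B9 at 1.81 Å at the transition state of the allyl shift over the chair path, along with a synchronicity of 0.82 at the transition state of the allyl shift over the chair path.

Now the boat. The optimised saddle point there has C6-C4 at 2.12 Å and C2-B9 at 1.89 Å at the transition state of the allyl shift over the boat path, along with a synchronicity of 0.92 at the transition state of the allyl shift over the boat path.

On to the energies. The setting, unless another is named: electronic energy, ωB97M-V/def2-TZVP//B3LYP-D3(BJ)/def2-SVP, the gas phase, with a barrier measured from the reactant at its lowest located minimum. In the calculation, from the allyl shift over the boat path to the allyl shift over the chair path the barrier in electronic energy above the reactant at its lowest located minimum at ωB97M-V/def2-TZVP//B3LYP-D3(BJ)/def2-SVP in the gas phase goes down by 7.8 kcal/mol, from 17.0 kcal/mol to 9.2 kcal/mol. For this pair, the allyl shift over the chair path is favoured over the allyl shift over the boat path, of the paths computed. A second pair of barriers to read beside those: the barrier in electronic energy above the reactant at its lowest located minimum at B3LYP-D3(BJ)/def2-SVP in the gas phase on the allyl shift over the boat path, 12.0 kcal/mol, is higher than that on the allyl shift over the chair path, 5.1 kcal/mol. For the whole step, the reaction energy in electronic energy between the reactant and the product, each at its lowest located minimum at ωB97M-V/def2-TZVP//B3LYP-D3(BJ)/def2-SVP in the gas phase on the allyl shift over the boat path, -23.7 kcal/mol, is higher than that on the allyl shift over the chair path, -24.9 kcal/mol.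

Next, the two transition states side by side. Here the two paths are about the same in the C6-C4 distance and the mean share of their change in bond order that the two forming and breaking bonds have made, all at the transition state. Turning to the bond to boron, C2-B9 at the transition state of the allyl shift over the boat path, 1.89 Å, is longer than that bond at the transition state of the allyl shift over the chair path, 1.81 Å. As for synchrony, the synchronicity at the transition state of the allyl shift over the boat path, 0.92, is larger than that at the transition state of the allyl shift over the chair path, 0.82.

Does the C2-B9 distance at the transition state go along with the barrier here?

In this pair the lower barrier in electronic energy above the reactant at its lowest located minimum at ωB97M-V/def2-TZVP//B3LYP-D3(BJ)/def2-SVP in the gas phase goes with the shorter C2-B9 distance at the transition state.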